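The question is which bonds change in `C/[N:1]=[N+:8](\C)[N-:2]c1c(F)c(F)c(F)c(F)c1F.FC(F)(F)[C:7]#[CH:4]>>C[N:1]1[N:8](C)[N:2](c2c(F)c(F)c(F)c(F)c2F)[C:7](C(F)(F)F)=[CH:4]1` and how far the barrier of this step differs from one setting to another.

The ring of atoms in which the bonds change has five members at the transition state: N1, N8, N2, C7 and C4. Three of these atoms come from the nitrogen chain of `C/[N:1]=[N+:8](\C)[N-:2]c1c(F)c(F)c(F)c(F)c1F`, and two come from the triple bond of `FC(F)(F)[C:7]#[CH:4]`. The chain has N1 and N2 at its ends and N8 in the middle. N1 carries a methyl group and is drawn with a double bond to N8. N8 carries the second methyl group and the formal positive charge. N2 carries the pentafluorophenyl group and the formal negative charge, and a single bond joins it to N8. In the other reactant, C7 carries the trifluoromethyl group, C4 carries a hydrogen, and a triple bond joins the two carbons.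

The labels on the product, `C[N:1]1[N:8](C)[N:2](c2c(F)c(F)c(F)c(F)c2F)[C:7](C(F)(F)F)=[CH:4]1`, say which end meets which carbon. Two bonds form. The new bond N1-C4 joins the chain end with the methyl group to the carbon with the hydrogen. The new bond N2-C7 joins the chain end with the pentafluorophenyl group to the carbon with the trifluoromethyl group. With both in place, a ring closes. Within it, N1-N8 drops to a single bond and C4-C7 drops to a double bond, while N8-N2 is drawn single on both sides of the arrow. Each of the three nitrogens in the product carries three single bonds, and the product as drawn has no formal charges. The bonds to the two methyl groups, the pentafluorophenyl group and the trifluoromethyl group are drawn alike on both sides.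

Energies are electronic, at B3LYP-D3(BJ)/def2-SVP; the barrier is counted from the complex of the two partners; each number in a solvent rests on single points at the gas-phase geometries and is set against the gas phase; 0.5 kcal/mol or less counts as about the same. For this step the calculation gives a barrier of 17.0 kcal/mol in the gas phase. For acetonitrile, the conductor-like model lowers the barrier by 0.4 kcal/mol; SMD lowers it by 0.8 kcal/mol: the first counts as about the same as in the gas phase. For toluene, the conductor-like model lowers the barrier by 0.1 kcal/mol; SMD lowers it by 0.6 kcal/mol: the first counts as about the same as in the gas phase. Acetonitrile and toluene leave the barrier about where the other does, 0.3 kcal/mol apart, both in the conductor-like model. By charge is meant the IAO charge. The labelled atoms are N1, N8 and N2 of the chain and C7 and C4 of the triple bond, and at them N1-C4 and N2-C7 form, N1-N8 drops to a single bond and C4-C7 drops to a double bond. The labelled atoms bear 0.17 e less charge, whatever its sign, at the transition state than at the reactant end of the path. In every 100 steps computed alike whose labelled atoms bear over 0.10 e less charge, signs aside, at the transition state, acetonitrile in the conductor-like model lowers the barrier in 31, raises it in 34 and leaves it about the same in 35: this step belongs to the 35 with about the same barrier; in SMD acetonitrile lowers this step's barrier.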